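`COC(=O)[C:9]1=[CH:1]C[CH:2]=[CH:6]1.C1COC([CH:7]=[O:5])O1`

The ring of six reacting atoms, C1, C9, C6, C2, O5 and C7, is the place to start in `COC(=O)[C:9]1=[CH:1]C[CH:2]=[CH:6]1.C1COC([CH:7]=[O:5])O1>>COC(=O)[C:9]1=[CH:6][C@H:2]2C[C@@H:1]1[C@@H:7](C1OCCO1)[O:5]2`. As drawn, from left to right, this step is a hetero-Diels-Alder reaction of a diene with a heterodienophile. The five-membered ring of `COC(=O)[C:9]1=[CH:1]C[CH:2]=[CH:6]1` carries the ester group on C9 and holds a methylene carbon between C1 and C2. The aldehyde `[O:5]=[CH:7]C1OCCO1` brings C7 and O5, with the dioxolane ring on C7. Two bonds form: C1-C7 and C2-O5. C9-C6 rises to a double bond, C1-C9 drops to a single bond, C6-C2 drops to a single bond, and C7-O5 drops to a single bond. The transition state is endo.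

How high is the barrier of this step? And when one saddle point can be quoted as several numbers, which number is meant, and how far apart do they lie?

For a first figure, unless something else is named, barriers are counted from the separated molecules and given in electronic energy, in the gas phase, at ωB97M-V/def2-TZVP//B3LYP-D3(BJ)/def2-SVP. That convention gives this saddle point a barrier of 12.9 kcal/mol at ωB97M-V/def2-TZVP//B3LYP-D3(BJ)/def2-SVP in the gas phase, in electronic energy, above the separated molecules.

Now the kinds of energy, one after another. Zero-point energy comes in next, with a barrier of 15.4 kcal/mol at ωB97M-V/def2-TZVP//B3LYP-D3(BJ)/def2-SVP in the gas phase, in electronic energy with zero-point energy, above the separated molecules. The enthalpy of activation is the heat content of the saddle point minus that of the separated molecules, with zero-point and thermal energy included. The saddle point then carries a barrier of 14.4 kcal/mol at ωB97M-V/def2-TZVP//B3LYP-D3(BJ)/def2-SVP in the gas phase, in enthalpy, above the separated molecules. Free energy brings a barrier of 29.8 kcal/mol at ωB97M-V/def2-TZVP//B3LYP-D3(BJ)/def2-SVP in the gas phase, in free energy (harmonic, 1 atm), above the separated molecules. With the low modes after Grimme, the saddle point has a barrier of 30.1 kcal/mol at ωB97M-V/def2-TZVP//B3LYP-D3(BJ)/def2-SVP in the gas phase, in free energy (low modes after Grimme, 1 atm), above the separated molecules. Changing the standard state on the harmonic treatment gives a barrier of 27.9 kcal/mol at ωB97M-V/def2-TZVP//B3LYP-D3(BJ)/def2-SVP in the gas phase, in free energy (harmonic, 1 M), above the separated molecules. Both changes at once give a barrier of 28.2 kcal/mol at ωB97M-V/def2-TZVP//B3LYP-D3(BJ)/def2-SVP in the gas phase, in free energy (low modes after Grimme, 1 M), above the separated molecules.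

Next, keep the structures and vary the method. With the saddle point and the minima on both sides kept as optimised at B3LYP-D3(BJ)/def2-SVP, the barrier in electronic energy above the separated molecules in the gas phase comes to 7.4 kcal/mol at B3LYP-D3(BJ)/def2-SVP, 7.3 kcal/mol at B3LYP-D3(BJ)/6-31G(d), 14.2 kcal/mol at M06-2X/def2-TZVP, 10.0 kcal/mol at PBE0-D3(BJ)/def2-TZVP and 12.9 kcal/mol at ωB97M-V/def2-TZVP. For the basis set alone, going from B3LYP-D3(BJ)/def2-SVP to B3LYP-D3(BJ)/6-31G(d)//B3LYP-D3(BJ)/def2-SVP, in electronic energy in the gas phase, moves the barrier, counted from the separated molecules, by 0.1 kcal/mol: the two values count as about the same. Two further comparisons change the functional and the basis set. In the first of these, going from B3LYP-D3(BJ)/def2-SVP to PBE0-D3(BJ)/def2-TZVP//B3LYP-D3(BJ)/def2-SVP, in electronic energy in the gas phase, raises the barrier, counted from the separated molecules, by 2.6 kcal/mol. In the second, going from B3LYP-D3(BJ)/def2-SVP to M06-2X/def2-TZVP//B3LYP-D3(BJ)/def2-SVP, in electronic energy in the gas phase, raises the barrier, counted from the separated molecules, by 6.8 kcal/mol.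

Last comes the surrounding medium, taken as a continuum in four ways. Two of the four belong to one solvent, two to the other. To begin with, going from the gas phase to a conductor-like polarizable continuum model of toluene at B3LYP-D3(BJ)/def2-SVP, in electronic energy, raises the barrier, counted from the separated molecules, by 1.1 kcal/mol. Next, going from the gas phase to the SMD (solvation model based on density) continuum model of toluene at B3LYP-D3(BJ)/def2-SVP, in electronic energy, raises the barrier, counted from the separated molecules, by 2.0 kcal/mol. For the other solvent, going from the gas phase to a conductor-like polarizable continuum model of acetonitrile at B3LYP-D3(BJ)/def2-SVP, in electronic energy, raises the barrier, counted from the separated molecules, by 2.0 kcal/mol. Finally, going from the gas phase to the SMD (solvation model based on density) continuum model of acetonitrile at B3LYP-D3(BJ)/def2-SVP, in electronic energy, raises the barrier, counted from the separated molecules, by 2.6 kcal/mol.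

The step shows a reaction energy of -7.0 kcal/mol at B3LYP-D3(BJ)/def2-SVP in the gas phase, in electronic energy, between the minima at the two ends of the path. It also shows a reaction energy of -10.8 kcal/mol at ωB97M-V/def2-TZVP//B3LYP-D3(BJ)/def2-SVP in the gas phase, in electronic energy, between the minima at the two ends of the path.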